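What sits at the reacting atoms can be read from the reaction as drawn: `[N-:4]=[N+:2]=[O:1].C1COC(C[C:8]#[CH:7])O1>>C1COC(C[c:8]2[n:4][n:2][o:1][cH:7]2)O1`. As drawn, from left to right, this step is a 1,3-dipolar cycloaddition of nitrous oxide to an alkyne. The left side holds two molecules. Nitrous oxide, `[N-:4]=[N+:2]=[O:1]`, is an unbranched chain of three atoms, with N2 in the middle, O1 at one end and N4 at the other; N2 carries a formal positive charge and N4 a formal negative charge. Its partner, `C1COC(C[C:8]#[CH:7])O1`, is an alkyne whose triple bond joins C7 and C8. C7 is the terminal carbon and bears one hydrogen, while C8 bears a methylene group. That methylene group is attached to a saturated ring of five atoms, three carbons and two oxygens, at the carbon between the two oxygens. The right side holds one molecule, `C1COC(C[c:8]2[n:4][n:2][o:1][cH:7]2)O1`. Two bonds form and none breaks as drawn: O1-C7 forms at the carbon with the hydrogen, and N4-C8 forms at the carbon with the methylene group. The new ring runs through O1, N2, N4, C8 and C7. The product is drawn with no formal charge. By reaction energy is meant the difference between the separate, relaxed molecules of the two sides; the energies are electronic, in the gas phase; the geometries come from B3LYP-D3(BJ)/def2-SVP and stay the same at both levels. From B3LYP-D3(BJ)/def2-SVP to B3LYP-D3(BJ)/def2-TZVP this step's reaction energy goes from -46.0 kcal/mol to -40.0 kcal/mol: a shift of +6.0 kcal/mol. Over 119 counted steps of this class, the median shift is +5.8 kcal/mol, with eight of ten between +5.3 kcal/mol and +6.3 kcal/mol; among those counted, this step lies inside that span. Given a further step of the class, add 5.8 kcal/mol to the value at B3LYP-D3(BJ)/def2-SVP, and the result estimates that step's reaction energy at B3LYP-D3(BJ)/def2-TZVP, with a margin of 0.5 kcal/mol (how far that span reaches from its median); such a margin covers the move from one level to the other and says nothing of the error left at the second. This step by the rule: -46.0 kcal/mol plus 5.8 kcal/mol comes to -40.2 kcal/mol; the calculation at B3LYP-D3(BJ)/def2-TZVP has -40.0 kcal/mol, a gap of 0.2 kcal/mol, inside the margin; the rule aside, 6.0 kcal/mol separates the value at B3LYP-D3(BJ)/def2-SVP from the value at B3LYP-D3(BJ)/def2-TZVP.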